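`Fc1cc(F)cc([C@H:8]2[CH:5]=[CH:2][S:7]2)c1>>Fc1cc(F)cc(/[CH:8]=[CH:5]/[CH:2]=[S:7])c1`

`Fc1ccc([C@H:8]2[CH:5]=[CH:2][S:7]2)cc1>>Fc1ccc(/[CH:8]=[CH:5]/[CH:2]=[S:7])cc1`

Read from left to right, both reactions drawn here are of one class: each is a four-electron ring opening of a 2H-thiete.

What stays the same in both reactions is the core: a four-membered ring of one sulfur and three carbons, with one carbon-carbon double bond in it. Going round that ring, S7 is bonded to C2, C2 is double-bonded to C5, C5 is bonded to C8, and C8 is bonded back to S7. C8 is the saturated ring carbon, and it carries one hydrogen and an aryl ring. In the 3,5-difluorophenyl member and the 4-fluorophenyl member alike, the S7-C8 bond breaks and the ring opens. No bond forms between atoms that were apart. The double bonds shift along the chain: C2-C5 drops to a single bond, C5-C8 rises to a double bond, and S7-C2 rises to a double bond. The one group that is changed is the aryl ring, and it sits directly on C8, an atom that loses a bond. The 3,5-difluorophenyl member has two fluorines, on the ring positions either side of the carbon opposite the attachment. The 4-fluorophenyl member has one fluorine, on that opposite carbon. These fluorines stand on the aryl ring, away from the reacting atoms. Each product is an open-chain thioaldehyde, with the aryl ring on C8 at one end of the chain and S7 at the other.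

Which barrier is the lower is said only for gaps over 1.0 kcal/mol; no structure is optimised anew for either level: the geometries are those of B3LYP-D3(BJ)/def2-SVP; the two barriers have the same kind of zero: the reactant at its lowest located minimum; the barriers are given in electronic energy, in the gas phase.

The 3,5-difluorophenyl member comes to a barrier of 15.1 kcal/mol at B3LYP/def2-SVP, the 4-fluorophenyl member to one of 13.4 kcal/mol, a gap of 1.7 kcal/mol with the 4-fluorophenyl member as the lower.

At B3LYP-D3(BJ)/def2-SVP, the 3,5-difluorophenyl member has a barrier of 15.7 kcal/mol and the 4-fluorophenyl member one of 14.0 kcal/mol; the gap is 1.7 kcal/mol, and the lower barrier is the 4-fluorophenyl member's.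

The change from B3LYP/def2-SVP to B3LYP-D3(BJ)/def2-SVP moves the 3,5-difluorophenyl member's barrier by +0.6 kcal/mol and the 4-fluorophenyl member's by +0.6 kcal/mol; the gap, the 4-fluorophenyl member's barrier less the 3,5-difluorophenyl member's, stays at -1.7 kcal/mol: unchanged to the tenth.

Over 114 counted pairs, made of 91 reactions of this class, the same change of level moves a barrier by 0.4 kcal/mol in the median and a pair's gap by 0.1 kcal/mol, sizes without sign; eight of ten gaps move by 0.4 kcal/mol or less; among the 71 pairs with a called gap at B3LYP/def2-SVP the order is the same at B3LYP-D3(BJ)/def2-SVP for 70, the other way round for none and too close to call for 1; this pair is among those counted.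

Should a further pair of this class come up, the gap at B3LYP/def2-SVP carries over to B3LYP-D3(BJ)/def2-SVP as it is, within 0.4 kcal/mol in eight cases of ten; a barrier by itself moves by 0.4 kcal/mol in the median, at least twice as far as a gap (0.1 kcal/mol); none of these numbers says how accurate either level is.

This pair's gap moves by 0.0 kcal/mol, within the allowance of 0.4 kcal/mol; and the order stands: the lower barrier is the 4-fluorophenyl member's at B3LYP/def2-SVP and at B3LYP-D3(BJ)/def2-SVP.

How often such an estimate holds was counted on some computed cases of the class; for further cases it may hold less often.

The barriers are better taken from ωB97M-V/def2-TZVP, which on the same geometries gives 23.4 kcal/mol for the 3,5-difluorophenyl member and 21.6 kcal/mol for the 4-fluorophenyl member.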